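Reading the drawing for what sits on and next to the reacting atoms: `Fc1c(F)c(F)c(-c2cccc([C:2]3=[CH:1][C:10](=[O:3])[C:9](=[O:8])[O:7]3)c2)c(F)c1F>>Fc1c(F)c(F)c(-c2cccc([C:2]([CH:1]=[C:10]=[O:3])=[O:7])c2)c(F)c1F.[C-:9]#[O+:8]`. As drawn, from left to right, this step is a loss of carbon monoxide from a furan-2,3-dione to an alpha-oxoketene.

Start on the left of the arrow. The reactant has a five-membered ring made of C2, C1, C10, C9 and O7: four carbons and one oxygen. C2 carries the one substituent on that ring, a phenyl ring bonded to C2 through one of its carbons. That phenyl ring has a pentafluorophenyl group in the meta position, and all five fluorines are on this second aryl ring. Neither aryl ring has a labelled atom. C2 is also bonded to the ring oxygen O7 and has a double bond to C1. C1 has one hydrogen, and that hydrogen is the only substituent on it. Next along the ring come two carbonyl carbons bonded directly to each other: C10 with O3 and C9 with O8. C9 closes the ring through its bond to O7.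

Now the changes. Two bonds break, O7-C9 and C9-C10. These are the two ring bonds at C9. The ring opens, and C9 and O8 end up as a separate molecule, carbon monoxide, drawn with a minus charge on C9, a plus charge on O8 and a triple bond between them. In the ring, C9-O8 is drawn double. In the other product, O7-C2 rises to a double bond. C2 is now a ketone carbon bearing the aryl group. C1-C2 drops to a single bond, and C10-C1 rises to a double bond. C10 is drawn with a double bond to O3 on both sides of the arrow. It is now the middle carbon of a ketene, and C1 keeps its one hydrogen.

Both barriers count from the reactant at its lowest located minimum, at B3LYP-D3(BJ)/def2-SVP in the gas phase, with geometries and harmonic frequencies of that level; in this class one molecule passes through the saddle point. The energy that vibrations keep at absolute zero, the zero-point energy, differs between starting point and saddle point: that difference is added. This reaction's barrier: 28.1 kcal/mol in electronic energy, 25.3 kcal/mol with zero-point energy; the correction is -2.8 kcal/mol. 313 reactions of the class are counted: their median correction is -2.8 kcal/mol, and four of five run from -3.0 kcal/mol to -2.5 kcal/mol. For a further reaction of the class: its electronic barrier less 2.8 kcal/mol, margin 0.3 kcal/mol: enough in at least four of five counted reactions. For this reaction the median correction gives 25.3 kcal/mol, the computed barrier 25.3 kcal/mol: a gap of 0.0 kcal/mol, inside the margin.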